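At the reactant end there are two molecules, `C/[N+:6]([CH2-:5])=[CH:9]/C#N` and `[CH2:7]=[CH2:1]`, and every bond is still as drawn. In the molecule that holds the nitrogen, the positively charged N6 carries a methyl group and stands between two carbons. One is C5, a methylene end with a formal negative charge. The other is C9, drawn with a double bond to N6 and bearing one hydrogen and the cyano group. The second molecule is ethene, C7 doubly bonded to C1.

What has to happen to reach `C[N:6]1[CH2:5][CH2:1][CH2:7][C@@H:9]1C#N`? The product is a five-membered ring made of one nitrogen and four carbons. To close it, C9-C7 forms and C5-C1 forms. The link C7-C1 drops to a single bond, and so does N6-C9. The formal charges on N6 and C5 are gone in the product, and C9 has become a stereocentre that keeps its cyano group.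

The drawn structures leave several things open. Does the ring close in one go, or is there a halt along the way? Where on the path does the energy peak, and how high is that peak? How long are the two new bonds at that place, and how long are they once the energy has passed below its starting value?

Two conventions are needed to follow the path. For the bonds, by bond order is meant the Wiberg bond order in the IAO basis, by charge the IAO charge. For the energies, barriers are counted from the complex of the two partners; unless something else is named they are given in electronic energy, in the gas phase, at B3LYP-D3(BJ)/def2-SVP.

Now to the shape of the path. According to the calculation, the path runs in one stage. The walk from the two molecules to the ring can be taken point by point.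

Where is the top? The things to look at there are the two gaps between the carbon ends of the nitrogen-bearing molecule and the two carbons of ethene. In the computed path, at 34% of the stretch of the path in which the bonds change the electronic energy at B3LYP-D3(BJ)/def2-SVP in the gas phase is 4.3 kcal/mol above the complex of the two partners, with C9-C7 at 2.50 Å (bond order 0.25), C5-C1 at 2.32 Å (0.32). This point is the saddle point itself: the transition state comes at 34% of the stretch of the path in which the bonds change. As for its character, judged by how far the bond changes have come, the transition state is early.

How high is the climb, then? The path's own top amounts to a barrier of 4.3 kcal/mol in electronic energy above the complex of the two partners at B3LYP-D3(BJ)/def2-SVP in the gas phase. On the same geometries, the second method yields a barrier of 5.8 kcal/mol in electronic energy above the complex of the two partners at ωB97M-V/def2-TZVP//B3LYP-D3(BJ)/def2-SVP in the gas phase.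

How do the two new bonds move through their change? For the bond at the methylene end, C5-C1 reaches half of its change at 48% of the stretch of the path in which the bonds change. For the bond at the carbon that bears the cyano group, C9-C7 reaches half of its change at 56% of that stretch.

What remains is the product side of the path. The same two distances and their bond orders are the quantities to watch, along with the energy counted from the starting complex. Beyond the saddle point, at 74% of the stretch of the path in which the bonds change the electronic energy at B3LYP-D3(BJ)/def2-SVP in the gas phase is 16.3 kcal/mol below the complex of the two partners, with C9-C7 at 2.10 Å (bond order 0.69), C5-C1 at 1.82 Å (0.84).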